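How high is the barrier of `C[C@:7]1(c2ccc(Br)cc2)[CH:9]=[CH:5][CH2:4][S:1]1(=O)=O>>C/[C:7](c1ccc(Br)cc1)=[CH:9]\[CH:5]=[CH2:4].O=[S:1]=O`, and what does its transition state look like? The forecaster thought that the substitution at the two carbons bound to sulfur would make the breaking bonds unequal. The step drawn here, read from left to right, is a cheletropic loss of sulfur dioxide from a 3-sulfolene to a diene. The drawing supplies the starting facts. S1 is a member of a five-membered ring with C7, C9, C5 and C4. C7 bears a methyl group and a para-bromophenyl group, while C4 is an unsubstituted methylene. C7-S1 and C4-S1 break, C7-C9 and C5-C4 rise to double bonds, and C9-C5 drops to a single bond.

The forecaster reasoned that partial cleavage at C7 would be stabilized by the methyl group and by conjugation into the aryl ring. It reasoned that the substituents on C7 would also push the sulfur away. The forecaster thought that C4 would get no such help. It expected C7-S1 to be considerably longer than C4-S1 at the transition state. The forecaster reasoned that strong carbon-sulfur bonds should resist cleavage. Substitution at C7 should ease the climb somewhat, and the entropy gained in a fragmentation should leave the free-energy barrier under the enthalpic one. Both bonds should be stretched a large fraction of the way to separation, while the diene should be only partly developed. The forecaster concluded that the transition state would be central.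

The answer now turns to the calculation, beginning with the geometry at the reactant end. The optimised ring has a C7-S1 distance of 1.92 Å at the reactant end of the path and a C4-S1 distance of 1.84 Å. How far do these two bonds stretch on the way to the saddle point? The optimised saddle point has a C7-S1 distance of 2.46 Å at the transition state. The forecast of 2.70 Å for C7-S1 came out 0.24 Å too long. At the methylene end the same structure has a C4-S1 distance of 2.28 Å. The forecast of 2.30 Å for C4-S1 came out 0.02 Å too long, which counts as a hit. Set side by side, C7-S1 at the transition state, 2.46 Å, is longer than C4-S1, 2.28 Å.

Lengths alone leave the electronic side of the step open, so bond orders and charges come next. Charges are IAO charges and bond orders are Wiberg bond orders in the IAO basis, at B3LYP-D3(BJ)/def2-SVP. Along the four-carbon chain the saddle point shows a bond order of 1.30 for C7-C9 at the transition state, a bond order of 1.52 for C9-C5 and a bond order of 1.35 for C5-C4. For the two bonds to sulfur, the bond order of C7-S1 at the transition state, 0.25, is smaller than that of C4-S1, 0.36. Where does the charge go? Sulfur shows a charge of 1.86 e on S1 at the reactant end of the path, then a charge of 1.48 e on S1 at the transition state. The substituted carbon shows a charge of -0.13 e on C7 at the reactant end of the path, then a charge of 0.01 e on C7 at the transition state. The methylene carbon shows a charge of -0.44 e on C4 at the reactant end of the path, then a charge of -0.34 e on C4 at the transition state.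

How far has the step come at the saddle point? C7-S1 has covered 65% of the way to its product bond order, and C4-S1 has covered 52% of the way to its product bond order. On average the two breaking bonds stand at 59% of their change in bond order, and the calculation gives a synchronicity of 0.89 at the transition state. The blind forecast that the transition state would be central holds: this is a central transition state. The path runs in one stage.

The energy is the remaining part of the question. The level is ωB97M-V/def2-TZVP//B3LYP-D3(BJ)/def2-SVP in the gas phase and the energies are given in free energy (low modes after Grimme, 1 atm), unless something else is named; a barrier is counted from the minimum at the reactant end of the path. Between the sulfone and its two fragments the calculation gives a 6.9 kcal/mol reaction energy in free energy (low modes after Grimme, 1 atm) between the minima at the two ends of the path at ωB97M-V/def2-TZVP//B3LYP-D3(BJ)/def2-SVP in the gas phase. Two continuum media can be tried on the saddle point. For the polar one, going from the gas phase to the SMD (solvation model based on density) continuum model of acetonitrile at B3LYP-D3(BJ)/def2-SVP, in electronic energy, raises the barrier, counted from the reactant at its lowest located minimum, by 1.1 kcal/mol. For the other, going from the gas phase to the SMD (solvation model based on density) continuum model of toluene at B3LYP-D3(BJ)/def2-SVP, in electronic energy, moves the barrier, counted from the reactant at its lowest located minimum, by 0.4 kcal/mol, which counts as about the same. Now the climb itself, across the functionals and basis sets: the barrier in free energy (low modes after Grimme, 1 atm) above the minimum at the reactant end of the path in the gas phase, always with the saddle point and the minima on both sides as optimised at B3LYP-D3(BJ)/def2-SVP, comes to 15.1 kcal/mol at B3LYP-D3(BJ)/def2-SVP, 16.4 kcal/mol at B3LYP/6-31G(d), 17.4 kcal/mol at B3LYP-D3(BJ)/6-31G(d), 19.0 kcal/mol at B3LYP-D3(BJ)/def2-TZVP and 29.7 kcal/mol at ωB97M-V/def2-TZVP. The blind forecast of 28.0 kcal/mol for the barrier in free energy (low modes after Grimme, 1 atm) above the minimum at the reactant end of the path at ωB97M-V/def2-TZVP//B3LYP-D3(BJ)/def2-SVP in the gas phase came out 1.7 kcal/mol too low, which counts as a hit.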